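The bonds to be made and changed are named by the atom labels in `[N-:5]=[N+:8]=[O:4].COC(OC)[CH:7]=[CH2:1]>>COC(OC)[C@@H:7]1[N:5]=[N:8][O:4][CH2:1]1`. The step drawn here, read from left to right, is a 1,3-dipolar cycloaddition of nitrous oxide to an alkene. In nitrous oxide the three atoms form a chain with N8 in the middle: N5 at one end carries a formal negative charge, O4 at the other end is drawn with a double bond to N8, and N8 carries a formal positive charge. The alkene has C1 as a methylene end, joined by a double bond to C7. C7 bears one hydrogen and a carbon that holds two methoxy groups and a hydrogen of its own. Two new bonds form, O4-C1 and N5-C7. O4-N8 drops to a single bond, and C1-C7 drops to a single bond. The product is a ring of five atoms, running C7, N5, N8, O4, C1, and it carries no formal charge. C7 is a stereocentre in the product, drawn with one defined configuration. Each barrier stands above the separated molecules; a solvent model enters by single points alone, on the geometries optimised in the gas phase; all barriers rest on electronic energies from B3LYP-D3(BJ)/def2-SVP. This step's barrier is 22.9 kcal/mol in a conductor-like polarizable continuum model of acetonitrile and 21.0 kcal/mol in the SMD (solvation model based on density) continuum model of acetonitrile, a shift of -1.9 kcal/mol with the change of model. Looking at all 284 counted steps of this class, eight of ten shifts lie from -1.9 kcal/mol to -1.2 kcal/mol, around a median of -1.5 kcal/mol; this step, itself counted, lies at the lower edge of that span. If a further step of this class is in question, the barrier in the SMD model of acetonitrile is estimated as the one in the conductor-like model of acetonitrile less 1.5 kcal/mol; the margin on that is 0.4 kcal/mol (so far does the span reach from its median); the margin speaks of the shift alone and leaves open whether either model is right. This step's barrier by the rule is 22.9 kcal/mol less 1.5 kcal/mol, which is 21.4 kcal/mol; the calculation in the SMD model of acetonitrile gives 21.0 kcal/mol, a distance of 0.4 kcal/mol, inside the margin; had nothing been taken off, 1.9 kcal/mol would lie between the two.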